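Put yourself where the forecaster stood. It could see the structures, the bonds that change, the level and the medium; it could see no number of the calculation. You start where it started, with the reaction as drawn: `[CH3:5][C:7]#[CH:6].[H]/N=[C:1](/C)[N:3](C)C>>C[NH:3]C.[H]/N=[C:1](/C)[CH:6]=[C:7]=[CH2:5]`. Partner A is `[H]/N=[C:1](/C)[N:3](C)C`, which bears C1 and N3, and partner B is `[CH:6]#[C:7][CH3:5]`, which bears H5, C5, C6 and C7.

Read the labels with me. What has to happen to the atoms? C1 carries the imine nitrogen, a methyl group and N3, and the new bond C1-C6 forms at this carbon while N3-C1 breaks. H5 sits on C5, the methyl carbon of partner B; C5-H5 breaks and the new bond N3-H5 forms. So two bonds form and two break. C5-C7 rises to a double bond, and the triple bond C7-C6 ends as a double bond. At the transition state the reacting atoms form a ring of six atoms: H5, C5, C7, C6, C1 and N3.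

What can you reason from that alone? The forecaster reasoned that the electronic demands would be harsh. It argued that a propargylic carbon-hydrogen bond and a carbon-nitrogen sigma bond must both break. It reasoned that a saturated sigma bond as acceptor should offer poor orbital overlap. From these demands the forecaster guessed a figure for the barrier. It expected the step to be endothermic, so it reasoned that the transition state should lie late. The forecaster expected C1-C6 to be fairly short at that point, and it expected C5-H5 to be substantially stretched.

Now to the calculation. How high is the climb? For everything that follows, the level is ωB97M-V/def2-TZVP//B3LYP-D3(BJ)/def2-SVP in the gas phase and the energies are given in electronic energy, unless something else is named; a barrier is counted from the separated molecules. A first figure is a 50.4 kcal/mol barrier in electronic energy above the separated molecules at B3LYP-D3(BJ)/def2-SVP in the gas phase. The figure to hold on to is a 56.0 kcal/mol barrier in electronic energy above the separated molecules at ωB97M-V/def2-TZVP//B3LYP-D3(BJ)/def2-SVP in the gas phase. The blind forecast of 62.0 kcal/mol for the barrier in electronic energy above the separated molecules at ωB97M-V/def2-TZVP//B3LYP-D3(BJ)/def2-SVP in the gas phase was 6.0 kcal/mol too high.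

And the balance between the two sides of the equation? The step comes with a reaction energy of 2.7 kcal/mol in electronic energy between the separate, relaxed molecules of the two sides at ωB97M-V/def2-TZVP//B3LYP-D3(BJ)/def2-SVP in the gas phase.

Where does the climb go? Pull the two partners apart at the saddle point and look at each one. The electronic distortion energy of partner B at B3LYP-D3(BJ)/def2-SVP in the gas phase, 100.3 kcal/mol, is larger than that of partner A, 22.3 kcal/mol. Against these stands an electronic interaction energy of -72.1 kcal/mol between the two distorted partners at the transition state at B3LYP-D3(BJ)/def2-SVP in the gas phase. Next, the frontier orbitals of the two partners. The gap from the HOMO of partner B to the LUMO of partner A at B3LYP-D3(BJ)/def2-SVP, 8.3 eV, is larger than the gap from the HOMO of partner A to the LUMO of partner B at B3LYP-D3(BJ)/def2-SVP, 7.2 eV.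

Before you follow the electrons, one convention: by bond order is meant the Wiberg bond order in the IAO basis, by charge the IAO charge, at B3LYP-D3(BJ)/def2-SVP. Which way does the charge travel? Partner A has given up 0.22 e of charge at the transition state, and partner B has taken up 0.22 e of charge at the transition state. On the migrating hydrogen you find 0.15 e on H5 at the reactant end of the path and then 0.27 e on H5 at the transition state.

Now the geometry of the saddle point, one bond at a time. The new bond C1-C6 ends at C1-C6 at 1.50 Å at the product end of the path, and the saddle point has C1-C6 at 2.24 Å at the transition state. The forecast of 2.15 Å for C1-C6 was 0.09 Å too short, which counts as a hit. Over at the methyl carbon, the picture opens with C5-H5 at 1.10 Å at the reactant end of the path and moves on to C5-H5 at 1.91 Å at the transition state. The forecast of 1.40 Å for C5-H5 was 0.51 Å too short. What about the two bonds at nitrogen? The bond to C1 runs from N3-C1 at 1.38 Å at the reactant end of the path to N3-C1 at 1.55 Å at the transition state. The bond to the hydrogen stands at N3-H5 at 1.08 Å and ends at N3-H5 at 1.02 Å at the product end of the path.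

How far has each bond come? Take the forming bonds: C1-C6 has covered 28% of the way to its product bond order at the transition state, and N3-H5 has covered 78% of the way to its product bond order. Take the breaking bonds: N3-C1 has covered 30% of the way to its product bond order, and C5-H5 has covered 86% of the way to its product bond order. Along the path the bonds change in one stage. On average the four forming and breaking bonds stand at 55% of their change in bond order at the transition state. The blind forecast that the transition state would be late does not hold: this is a central transition state.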